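Bonds first: in `C/C(OC(C)C)=[C:9]1/[CH2:5][C:3](=O)[O:6]1>>CC(OC(C)C)=[C:9]=[O:6].O=[C:3]=[CH2:5]`, C5-C9 and C3-O6 have to break, and no new pair of atoms gets joined. As drawn, from left to right, this step is a [2+2] cycloreversion of a 4-alkylidene beta-lactone to two ketenes. The reactant `C/C(OC(C)C)=[C:9]1/[CH2:5][C:3](=O)[O:6]1` is a four-membered ring of C9, C5, C3 and O6. C3 is the carbonyl carbon of the lactone: its carbonyl oxygen stands outside the ring, and its two ring neighbours are O6 and C5. C5 is a methylene carbon between C3 and C9, with two hydrogens. C9 is bonded to O6 and C5 and carries the alkylidene double bond, whose outer carbon bears a methyl group and an isopropoxy group. In the product `CC(=[C:9]=[O:6])OC(C)C`, C9 is the central carbon of the ketene, with O6 as its oxygen and that substituted carbon at the other end. O6-C9 rises to a double bond. In the product `[CH2:5]=[C:3]=O`, C3 is the central carbon, with the carbonyl oxygen on one side and C5 as the methylene end on the other. C5-C3 rises to a double bond. Barriers are told in electronic energy, at B3LYP-D3(BJ)/def2-SVP; the structures are the gas-phase ones throughout, and a solvent model is laid on them in single-point calculations; every barrier is taken from the reactant at its lowest located minimum. This step has a barrier of 48.0 kcal/mol in the gas phase and one of 43.9 kcal/mol in a conductor-like polarizable continuum model of acetonitrile; that makes a shift of -4.1 kcal/mol. Looking at all 55 counted steps of this class, the barrier shifts by a median of -4.7 kcal/mol, in eight of ten steps by -7.1 kcal/mol to -2.9 kcal/mol; this step, itself counted, lies within that span. Where a further step of this class comes in, the estimate of the barrier in the conductor-like model of acetonitrile is the value in the gas phase less 4.7 kcal/mol; the margin on that is 2.4 kcal/mol (so far does the span reach from its median); what the margin covers is the shift's spread among the counted steps, not a model's error; with 2.4 kcal/mol of margin on 4.7 kcal/mol, eight cases of ten share the sign of the shift, while its size runs from -7.1 kcal/mol to -2.9 kcal/mol. With this step's own numbers the rule reads 48.0 kcal/mol less 4.7 kcal/mol, or 43.3 kcal/mol; computed in the conductor-like model of acetonitrile, the barrier is 43.9 kcal/mol; the two lie 0.6 kcal/mol apart, inside the margin; the barrier in the gas phase, left as it is, lies 4.1 kcal/mol from the value computed in the conductor-like model of acetonitrile.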